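The diene `[CH2:6]=[CH:5][C:7](=[CH2:3])F` carries a fluorine on C7, an inner carbon of its four-carbon chain; the ends C3 and C6 are plain methylene groups, and C5 bears one hydrogen. In the partner `CN1C(=O)[CH:9]=[CH:8]C1=O`, the alkene carbons C8 and C9 each sit next to a carbonyl group of a five-membered imide ring, whose nitrogen holds a methyl group.

Which bonds must change to reach `CN1C(=O)[C@H:8]2[CH2:3][C:7](F)=[CH:5][CH2:6][C@H:9]2C1=O`? C6-C9 forms and C3-C8 forms. C5-C7 rises to a double bond, while each of C6-C5, C7-C3 and C9-C8 drops to a single bond. The reacting atoms form a ring of six atoms at the transition state, and the approach treated is the exo one.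

How high is the saddle point, and what does that number mean? A convention comes before any value: barriers are counted from the separated molecules; unless something else is named they are given in electronic energy, in the gas phase, at ωB97M-V/def2-TZVP//B3LYP-D3(BJ)/def2-SVP. On that footing the calculation finds a barrier of 16.2 kcal/mol in electronic energy above the separated molecules at ωB97M-V/def2-TZVP//B3LYP-D3(BJ)/def2-SVP in the gas phase.

What happens once the vibrations are counted? With the zero-point term the result is a barrier of 17.6 kcal/mol in electronic energy with zero-point energy above the separated molecules at ωB97M-V/def2-TZVP//B3LYP-D3(BJ)/def2-SVP in the gas phase. For the thermal step, going from electronic energy to enthalpy at B3LYP-D3(BJ)/def2-SVP in the gas phase moves the barrier, counted from the separated molecules, by 0.7 kcal/mol, which counts as about the same.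

The free energy of activation is the difference in free energy between the saddle point and the starting molecules, the quantity that enters a rate expression. What is it for this step? The harmonic treatment yields a barrier of 30.8 kcal/mol in free energy (harmonic, 1 atm) above the separated molecules at ωB97M-V/def2-TZVP//B3LYP-D3(BJ)/def2-SVP in the gas phase. As a shift, going from electronic energy to free energy (harmonic, 1 atm) at B3LYP-D3(BJ)/def2-SVP in the gas phase raises the barrier, counted from the separated molecules, by 14.6 kcal/mol.

Does the handling of the low modes matter? Treated in the other way, they lead to a barrier of 31.2 kcal/mol in free energy (low modes after Grimme, 1 atm) above the separated molecules at ωB97M-V/def2-TZVP//B3LYP-D3(BJ)/def2-SVP in the gas phase.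

And the standard state? The harmonic value then becomes a barrier of 28.9 kcal/mol in free energy (harmonic, 1 M) above the separated molecules at ωB97M-V/def2-TZVP//B3LYP-D3(BJ)/def2-SVP in the gas phase, and its counterpart is a barrier of 29.3 kcal/mol in free energy (low modes after Grimme, 1 M) above the separated molecules at ωB97M-V/def2-TZVP//B3LYP-D3(BJ)/def2-SVP in the gas phase.

What do other levels of theory make of the same structures? Side by side, on the geometries optimised at B3LYP-D3(BJ)/def2-SVP, the saddle point's and those of the minima on both sides, the barrier in electronic energy above the separated molecules in the gas phase comes to 9.9 kcal/mol at B3LYP-D3(BJ)/def2-SVP, 8.2 kcal/mol at PBE0-D3(BJ)/def2-SVP, 13.9 kcal/mol at ωB97X-D/def2-SVP, 16.8 kcal/mol at ωB97X-D/def2-TZVP and 16.2 kcal/mol at ωB97M-V/def2-TZVP. Taken one at a time, set against B3LYP-D3(BJ)/def2-SVP, PBE0-D3(BJ)/def2-SVP//B3LYP-D3(BJ)/def2-SVP lowers the barrier, counted from the separated molecules, by 1.7 kcal/mol, both in electronic energy in the gas phase. Next, set against B3LYP-D3(BJ)/def2-SVP, ωB97X-D/def2-SVP//B3LYP-D3(BJ)/def2-SVP raises the barrier, counted from the separated molecules, by 4.0 kcal/mol, both in electronic energy in the gas phase. With the other basis set, set against B3LYP-D3(BJ)/def2-SVP, ωB97X-D/def2-TZVP//B3LYP-D3(BJ)/def2-SVP raises the barrier, counted from the separated molecules, by 6.9 kcal/mol, both in electronic energy in the gas phase.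

What does a surrounding medium do to the barrier? For the first medium, going from the gas phase to a conductor-like polarizable continuum model of toluene at B3LYP-D3(BJ)/def2-SVP, in electronic energy, moves the barrier, counted from the separated molecules, by 0.2 kcal/mol, which counts as about the same. For the second, going from the gas phase to a conductor-like polarizable continuum model of acetonitrile at B3LYP-D3(BJ)/def2-SVP, in electronic energy, moves the barrier, counted from the separated molecules, by 0.3 kcal/mol, which counts as about the same.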